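I start with what stays put. Both reactions use the same molecule, `[N-]=[N+]=Cc1ccc(Cl)cc1`, and both partners are terminal alkynes with a methylene on the inner alkyne carbon. I write out the ethoxy member: `Clc1ccc([CH:5]=[N+:4]=[N-:6])cc1.CCOC[C:1]#[CH:7]>>CCOC[C:1]1=[CH:7][N:6]=[N:4][C@H:5]1c1ccc(Cl)cc1`. Its partner is `[CH:7]#[C:1]COCC`. The 3-furyl member has `[CH:7]#[C:1]Cc1ccoc1` in that place. In both, C5 bonds to C1 and N6 bonds to C7. C5, N4, N6, C7 and C1 then make a ring of five atoms.

Now the change. The methylene is bonded to C1. The changed group is bonded to the methylene. That puts it two bonds from C1, on no atom that gains a bond. How high is the barrier in each member? Does anything shift at C1, the reacting atom nearest the change? Does N6-C7, at the far end of the alkyne, feel anything?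

I need energies now. Unless something else is named, an energy here is an electronic energy at ωB97M-V/def2-TZVP on geometries from B3LYP-D3(BJ)/def2-SVP in the gas phase and a barrier is counted from the separated molecules. Going from the ethoxy member to the 3-furyl member raises the barrier in electronic energy above the separated molecules at ωB97M-V/def2-TZVP//B3LYP-D3(BJ)/def2-SVP in the gas phase by 1.6 kcal/mol, from 14.0 kcal/mol to 15.6 kcal/mol.

On to each transition state. Charges are IAO charges and bond orders are Wiberg bond orders in the IAO basis, at B3LYP-D3(BJ)/def2-SVP. C1 carries the methylene. The bond to ask about now is C5-C1. The two members are about the same in the C5-C1 distance, the charge on C5, the charge on N6 and the charge on C7, all at the transition state.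

Next comes the bond at the other alkyne carbon. How long is it? In the calculation, the ethoxy member has N6-C7 at 2.26 Å at the transition state of the ethoxy member. The 3-furyl member has N6-C7 at 2.23 Å at the transition state of the 3-furyl member.

How evenly do the two new bonds come in? C5-C1 and N6-C7 are about equally far along at the transition state of the ethoxy member. C5-C1 and N6-C7 are about equally far along at the transition state of the 3-furyl member. And where on the path does the saddle point sit? The transition state is early in both members.

Back to C1, the atom that carries the methylene. The charge on C1 at the transition state of the 3-furyl member, -0.05 e, is more positive than that at the transition state of the ethoxy member, -0.08 e.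

Where does the step end? The reaction energy in electronic energy between the separate, relaxed molecules of the two sides at ωB97M-V/def2-TZVP//B3LYP-D3(BJ)/def2-SVP in the gas phase for the ethoxy member, -53.8 kcal/mol, and that for the 3-furyl member, -54.8 kcal/mol, are about the same.

One last look at the barrier. The barrier in electronic energy above the separated molecules at B3LYP-D3(BJ)/def2-SVP in the gas phase for the ethoxy member, 9.4 kcal/mol, is lower than that for the 3-furyl member, 10.8 kcal/mol.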